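Of the bonds to be made and broken in `C/[C:5]([N:7]=[N+:2]=[N-:9])=[N:1]\c1cccnc1>>C[c:5]1[n:7][n:2][n:9][n:1]1-c1cccnc1`, the one made is N1-N9 and none is broken outright, while C5-N7, N1-C5, N2-N7 and N2-N9 remain in place with changed bond orders. As drawn, from left to right, this step is an azide-tetrazole ring closure.

The reactant `C/[C:5]([N:7]=[N+:2]=[N-:9])=[N:1]\c1cccnc1` is an open-chain molecule built around one carbon, C5. That carbon bears a methyl group and is drawn with a double bond to N1 and a single bond to N7. N1 carries a pyridine ring, joined through the ring carbon meta to the ring nitrogen. N7 is the inner atom of the azide group, a chain of three nitrogens running N7, N2, N9, with the formal positive charge on N2 and the formal negative charge on the terminal atom N9. Across the drawn double bond, the methyl group and the pyridine ring stand on the same side, and the azide group stands on the side opposite the pyridine ring. The new bond N1-N9 joins the two ends of the sequence N1, C5, N7, N2, N9.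

The product `C[c:5]1[n:7][n:2][n:9][n:1]1-c1cccnc1` holds a new five-membered ring of four nitrogens and one carbon, and its drawing carries no formal charge on any atom. N1 is now bonded to both C5 and N9, and N9 to both N1 and N2. The methyl group on C5 and the pyridine ring on N1 stand on adjacent atoms of the new ring.

On geometries from B3LYP-D3(BJ)/def2-SVP throughout: electronic energies in the gas phase, with barriers from the reactant at its lowest located minimum. 15.2 kcal/mol at B3LYP/def2-SVP, 14.5 kcal/mol at B3LYP-D3(BJ)/def2-SVP: this step's barrier moves by -0.7 kcal/mol between the two. Of its class 355 steps are computed alike: for them that move has a median of -0.6 kcal/mol, and eight of ten lie between -1.0 kcal/mol and -0.5 kcal/mol: this step lies inside that span. Add the class's median to a barrier at B3LYP/def2-SVP: in eight of ten or more of these steps the sum lay within 0.4 kcal/mol of the barrier at B3LYP-D3(BJ)/def2-SVP; on a next step of the class allow for as much. This step's own sum, 14.6 kcal/mol, misses its barrier at B3LYP-D3(BJ)/def2-SVP by 0.1 kcal/mol: within the allowance.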